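What happens to the barrier of this ketene addition when the trimethylsilyl group on the alkyne is replaced by a methoxymethyl group?

Take the drawing before any energy. The ketene is `C[C:9](C)=[C:4]=O`: two methyl groups sit on C9, and C4 next to it is the carbonyl carbon. The alkyne `C[Si](C)(C)[C:2]#[CH:8]` has a hydrogen on C8 and the trimethylsilyl group on C2. The whole step is `C[C:9](C)=[C:4]=O.C[Si](C)(C)[C:2]#[CH:8]>>C[Si](C)(C)[C:2]1=[CH:8][C:4](=O)[C:9]1(C)C`. C9-C2 and C4-C8 are the two bonds that form, C9-C4 drops to a single bond, and C2-C8 drops from a triple to a double bond. The product `CC1(C)C(=O)C=C1[Si](C)(C)C` holds a four-membered ring. The other member starts from the alkyne `COC[C:2]#[CH:8]`, and everything else stays as it was. The change therefore sits directly on C2, an atom that gains a bond, while C8 keeps its hydrogen in both members.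

From the structures alone, the forecaster reasoned that the bond from C8 to C4 would govern the barrier and that the bond from C2 to C9 would still be long at the saddle point. It reasoned that the trimethylsilyl group would act as a net donor to the alkyne and make C8 a keener nucleophile toward C4. The methoxymethyl group was thought to be a weak inductive acceptor that would give the alkyne no such help. The forecaster expected the silyl group to pay a small price against the two methyls on C9, but it judged that price smaller than the electronic gain. The forecaster concluded that the trimethylsilyl member would have the lower barrier and guessed at the size of the gap.

Unless something else is named, an energy here is an electronic energy at ωB97M-V/def2-TZVP on geometries from B3LYP-D3(BJ)/def2-SVP in the gas phase, and a barrier is counted from the separated molecules. The blind forecast that the trimethylsilyl member would have the lower barrier holds: the barrier in electronic energy above the separated molecules at ωB97M-V/def2-TZVP//B3LYP-D3(BJ)/def2-SVP in the gas phase for the methoxymethyl member, 25.5 kcal/mol, is higher than that for the trimethylsilyl member, 23.9 kcal/mol. On the size of the gap, the blind forecast of 2.0 kcal/mol for the gap by which the trimethylsilyl member would lie below the other, both barriers taken in electronic energy above the separated molecules at ωB97M-V/def2-TZVP//B3LYP-D3(BJ)/def2-SVP in the gas phase, came out 0.4 kcal/mol too large, which counts as a hit. In the calculation, the barrier in electronic energy above the separated molecules at ωB97M-V/def2-TZVP//B3LYP-D3(BJ)/def2-SVP in the gas phase of the methoxymethyl member lies 1.6 kcal/mol above that of the trimethylsilyl member.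

Now look inside the two transition states. By bond order is meant the Wiberg bond order in the IAO basis, by charge the IAO charge, at B3LYP-D3(BJ)/def2-SVP. The changed group stands on C2. The bond to ask about is therefore the one that C2 makes to the ketene. Here C9-C2 at the transition state of the trimethylsilyl member, 2.83 Å, is shorter than that bond at the transition state of the methoxymethyl member, 2.87 Å. Then comes the other new bond, where C4-C8 at the transition state of the trimethylsilyl member, 1.76 Å, is longer than that bond at the transition state of the methoxymethyl member, 1.72 Å. Within the trimethylsilyl member, at the transition state of the trimethylsilyl member, C9-C2 is less advanced than C4-C8. For its partner, C4-C8 is further along than C9-C2 at the transition state of the methoxymethyl member. As for the place on the path, the transition state is early in both members.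

Next, the atom that carries the group. On this carbon, the charge on C2 at the transition state of the methoxymethyl member, 0.06 e, is more positive than that at the transition state of the trimethylsilyl member, -0.22 e. At the other reacting carbons, the two members are about the same in the charge on C9, the charge on C4 and the charge on C8, all at the transition state.

Where the step ends, the reaction energy in electronic energy between the separate, relaxed molecules of the two sides at ωB97M-V/def2-TZVP//B3LYP-D3(BJ)/def2-SVP in the gas phase for the methoxymethyl member, -45.4 kcal/mol, is lower than that for the trimethylsilyl member, -36.6 kcal/mol.

Last, a second pair of barriers: the barrier in electronic energy above the separated molecules at B3LYP-D3(BJ)/def2-SVP in the gas phase for the trimethylsilyl member, 16.9 kcal/mol, and that for the methoxymethyl member, 17.8 kcal/mol, are about the same.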